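`N#Cc1ccc([C@H:1]2[CH:2]=[CH:5][S:9]2)cc1`

A: We begin at the reactant end of the path, with the four-membered ring of C1, C2, C5 and S9 closed. The step as drawn is `N#Cc1ccc([C@H:1]2[CH:2]=[CH:5][S:9]2)cc1>>N#Cc1ccc(/[CH:1]=[CH:2]/[CH:5]=[S:9])cc1`.

B: Read the left-hand structure for me, atom by atom.

A: C1 carries one hydrogen and the benzene ring with the cyano group para to it, and it is bonded to C2 and to S9. C2 and C5 share the double bond of the ring. S9 is bonded to C5 and to C1.

B: Now the right-hand structure.

A: The ring is gone, and an open chain runs from C1 through C2 and C5 to S9, with the benzene ring and its cyano group drawn alike on both sides.

B: Name the bonds that change.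

A: S9-C1 breaks, and it is the one bond that breaks; none forms as drawn. C2-C1 rises to a double bond. C5-C2 drops to a single bond. S9-C5 rises to a double bond.

A: The step drawn here, read from left to right, is a four-electron ring opening of a 2H-thiete.

B: Set out the terms before we walk the path.

A: Unless something else is named, an energy here is an electronic energy at B3LYP-D3(BJ)/def2-SVP in the gas phase and a barrier is counted from the minimum at the reactant end of the path. By bond order is meant the Wiberg bond order in the IAO basis.

B: Begin with S9 and C1.

A: Look at S9-C1: at 5% of the stretch of the path in which the bonds change, the electronic energy at B3LYP-D3(BJ)/def2-SVP in the gas phase is 6.5 kcal/mol above the minimum at the reactant end of the path, with S9-C1 at 2.06 Å (bond order 0.88).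

B: Where does the transition state lie?

A: The transition state comes at 59% of the stretch of the path in which the bonds change.

B: How far has the bond change come there?

A: Judged by how far the bond change has come at the transition state, 50% (under 40% early, over 60% late), the transition state is central; the per cent of the stretch says where it lies on the way, which is another measure.

B: Give me the course of the bonds along the path.

A: Along the path the bonds change in one stage.

B: Where along the stretch is S9-C1 half changed?

A: S9-C1 is half changed at 59% of the stretch of the path in which the bonds change.

B: How high is the transition state?

A: The calculation gives a barrier of 15.8 kcal/mol at B3LYP-D3(BJ)/def2-SVP in the gas phase, in electronic energy, above the minimum at the reactant end of the path. Beside it stands a barrier of 23.6 kcal/mol at ωB97M-V/def2-TZVP//B3LYP-D3(BJ)/def2-SVP in the gas phase, in electronic energy, above the minimum at the reactant end of the path.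

B: Then go on along the path and look at S9-C1 again.

A: Watching S9-C1, at 98% of the stretch of the path in which the bonds change, the electronic energy at B3LYP-D3(BJ)/def2-SVP in the gas phase is 8.5 kcal/mol above the minimum at the reactant end of the path, with S9-C1 at 2.76 Å (bond order 0.18). At 98% of that stretch the path is not yet at its end: the energy there lies 20.6 kcal/mol above the minimum at the product end of the path. In the calculation, the step has a -12.1 kcal/mol reaction energy at B3LYP-D3(BJ)/def2-SVP in the gas phase, in electronic energy, between the minima at the two ends of the path. With the geometries unchanged, a better level, ωB97M-V/def2-TZVP, gives this step a reaction energy of -4.0 kcal/mol.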